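Bonds to make and break, read off `CO[C:1](=O)[C@:4]1(C)[CH:6]=[CH:9][C:8](c2ccc(F)cc2)=[CH:2]1>>CO[C:1](=O)[C@@H:2]1[C:4](C)=[CH:6][CH:9]=[C:8]1c1ccc(F)cc1`: C1-C2 forms and C1-C4 breaks. The step drawn here, read from left to right, is a [1,5]-sigmatropic shift of an acyl group around a cyclopentadiene ring.

Notes on the reactant. It has a five-membered carbon ring, and going round it gives C4, C6, C9, C8, C2 and back to C4. C4 is the one saturated ring carbon, a stereocentre with four carbon neighbours: the methyl group, the ester carbon C1, and the ring atoms C6 and C2. C1 is the carbonyl carbon of a methyl ester, so it carries the carbonyl oxygen and the methoxy oxygen. The ring holds two double bonds, C9-C6 and C2-C8. C6, C9 and C2 each carry one hydrogen, and C8 carries the para-fluorophenyl group. The two atoms that exchange C1, namely C4 and C2, are direct ring neighbours, and C1 is attached to the ring by one bond on each side of the arrow.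

Now the ring bonds. C9-C6 drops to a single bond and C2-C8 drops to a single bond. C4-C6 rises to a double bond and C8-C9 rises to a double bond.

New in the product: C2 is the saturated ring carbon, a stereocentre bearing C1 and its hydrogen, and C4 is a double-bonded ring carbon bearing the methyl group.

B3LYP-D3(BJ)/def2-SVP, gas phase, for energies, geometries and harmonic frequencies alike; in this class one molecule passes through the saddle point, and both barriers count from the reactant at its lowest located minimum. Vibrations keep half a quantum each even at absolute zero: the zero-point energy; its change on the way to the saddle point goes into the barrier. The electronic barrier of this step, 26.9 kcal/mol, becomes 25.5 kcal/mol with zero-point energy: the correction amounts to -1.4 kcal/mol. The corrections of 222 counted steps of the class have a median of -1.3 kcal/mol; four fifths lie from -1.5 kcal/mol to -0.9 kcal/mol; the step told here lies inside that range. Expect a further step's barrier with zero-point energy to be its electronic barrier less 1.3 kcal/mol, with a margin of 0.4 kcal/mol, as in at least four of five counted steps of the class. The rule's answer for this step is 25.6 kcal/mol, the calculated barrier 25.5 kcal/mol; they part by 0.1 kcal/mol: inside the margin.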